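The case under discussion is `C[C:9](C)=[C:2](N)[C:8](C)(O)[OH:4]>>C[C:9](C)([OH:4])/[C:2](N)=[C:8](\C)O`. As drawn, C8 carries a methyl group and two hydroxyl groups, one of which holds O4. C2, its neighbour, carries an amino group and is double-bonded to C9, which bears two methyl groups. The drawn structures require that C8-O4 breaks and C9-O4 forms, while C9-C2 drops to a single bond and C2-C8 rises to a double bond. C9 then bears O4 and its two methyl groups, and C8 keeps its methyl group and its other hydroxyl group. At the transition state the reacting atoms form a ring of four atoms.

The forecaster reasoned that this shift would have no favourable orbital pathway as a tight symmetric process. It expected the path to lean toward heterolytic character. The forecaster expected C8-O4 to lengthen first, with positive charge building at C8 and negative charge on O4. The hydroxyl group left on C8 and the amino group on C2 should stabilise that positive charge, the forecaster held, though it was probably mistaken about the amino group, which sits on the middle carbon of the allyl unit and cannot take up the charge by resonance. The forecaster judged that bond breaking at C8 would run ahead of bond forming at C9 and that the transition state would be central overall. The forecaster concluded that the path would have a single energy maximum and no intermediate. The forecaster argued that the barrier would reflect mostly the charge separation of the bridged geometry. Donor groups should reduce that cost and should leave part of it in place.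

What follows is electronic energy at B3LYP-D3(BJ)/def2-SVP in the gas phase wherever nothing else is named, with each barrier counted from the minimum at the reactant end of the path. The bond orders are of Wiberg's kind, in the IAO basis and the charges are IAO charges.

In the calculation, the atom to watch is O4, with its distances to C8 and C9: 26% into the stretch of the path in which the bonds change, the electronic energy at B3LYP-D3(BJ)/def2-SVP in the gas phase stands at 52.6 kcal/mol above the minimum at the reactant end of the path; C9-O4 is 2.56 Å long (bond order 0.09), C8-O4 is 1.96 Å long (0.59).

Where does the transition state lie? The transition state lies at 54% of the stretch of the path in which the bonds change. On position, the blind forecast that the transition state would be central holds: judged by how far the bond changes have come at the transition state, 51% on average (under 40% early, over 60% late), the transition state is central; the per cent of the stretch says where it lies on the way, which is another measure.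

And do C8-O4 and C9-O4 change together or one after the other? The blind forecast that C8-O4 would change before C9-O4 along the path holds: along the path C8-O4 changes before C9-O4. In terms of progress, C8-O4 is half changed at 34% of the stretch of the path in which the bonds change, and C9-O4 is half changed at 69% of that stretch.

The blind forecast that the path would run in one stage holds: the path has a single stage.

The climb to the saddle point comes out as a 68.4 kcal/mol barrier in electronic energy above the minimum at the reactant end of the path at ωB97M-V/def2-TZVP//B3LYP-D3(BJ)/def2-SVP in the gas phase. The profile followed here has a 68.2 kcal/mol barrier in electronic energy above the minimum at the reactant end of the path at B3LYP-D3(BJ)/def2-SVP in the gas phase. The blind forecast of 40.0 kcal/mol for the barrier in electronic energy above the minimum at the reactant end of the path at B3LYP-D3(BJ)/def2-SVP in the gas phase was 28.2 kcal/mol too low.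

Past the saddle point, the atoms to look at are again O4, C8 and C9: 100% into the stretch of the path in which the bonds change, the electronic energy at B3LYP-D3(BJ)/def2-SVP in the gas phase stands at 28.0 kcal/mol above the minimum at the reactant end of the path; C9-O4 is 1.57 Å long (bond order 0.87), C8-O4 is 2.58 Å long (0.03).

At 100% of that stretch the path is not yet at its end: the energy there lies 24.3 kcal/mol above the minimum at the product end of the path. The step as a whole comes with a 3.7 kcal/mol reaction energy in electronic energy between the minima at the two ends of the path at B3LYP-D3(BJ)/def2-SVP in the gas phase.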